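`C[C:3]#[N+:1][S-:9].CN(c1ccccc1)[C:8]#[N:2]>>CN(c1ccccc1)[c:8]1[s:9][n:1][c:3](C)[n:2]1`

`C[C:3]#[N+:1][S-:9].CCN(C)[C:8]#[N:2]>>CCN(C)[c:8]1[s:9][n:1][c:3](C)[n:2]1`

One class holds both reactions shown: taken from left to right as drawn, either one is a 1,3-dipolar cycloaddition of a nitrile sulfide to a cyano group.

The phenyl member and the ethyl member have the same nitrile sulfide on the left-hand side: a methyl group on C3, with C3 triply bonded to N1 and N1 bonded to S9. Its partner on the left-hand side carries a cyano group, C8 triply bonded to N2, and C8 is bonded to an amino nitrogen that also bears a methyl group. On the right-hand side of each member stands one molecule containing a five-membered ring. The ring runs C8, S9, N1, C3, N2 and back to C8. Two bonds are new on the right-hand side, the same two in both members: C3-N2 and S9-C8. No link between two atoms is gone, but C3-N1 and N2-C8 are drawn as triple bonds on the left-hand side and as ring bonds on the right-hand side. The one group changed is the remaining substituent on the amino nitrogen: a phenyl group in the phenyl member, an ethyl group in the ethyl member. On both sides that group sits on this nitrogen, which is bonded to C8, and so it stands one atom away from C8, an atom whose bonds change.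

Reaction energies are ranked with their signs, the more negative being the lower, and not ranked at 1.0 kcal/mol or less apart; only the level changes; the reaction energies stay electronic and in the gas phase; the structures of reactants and products were optimised once, at B3LYP-D3(BJ)/def2-SVP, and both levels use them; one definition serves both members: right-hand side less left-hand side, taken between the separate, relaxed molecules of the two sides.

The phenyl member has a reaction energy of -58.1 kcal/mol at B3LYP-D3(BJ)/def2-SVP, the ethyl member one of -61.0 kcal/mol, so that the ethyl member lies 2.9 kcal/mol lower.

The reaction energies at ωB97M-V/def2-TZVP are -62.5 kcal/mol (the phenyl member) and -64.9 kcal/mol (the ethyl member); the ethyl member's reaction energy is the lower of the two, by 2.4 kcal/mol.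

Subtracting the phenyl member's reaction energy from the ethyl member's gives the energy of a formal exchange: the ethyl member's reaction forwards, the phenyl member's backwards.

From B3LYP-D3(BJ)/def2-SVP to ωB97M-V/def2-TZVP, -4.4 kcal/mol is the shift of the phenyl member's reaction energy and -3.9 kcal/mol that of the ethyl member's; the difference between the two changes by 0.5 kcal/mol, from -2.9 kcal/mol to -2.4 kcal/mol.

In this class, where 40 pairs of 30 reactions are counted, by size, reaction energies shift by 4.3 kcal/mol in the median and differences change by 0.4 kcal/mol; eight in ten differences change by no more than 2.1 kcal/mol; of 32 pairs with a lower member at B3LYP-D3(BJ)/def2-SVP, that member is still the lower at ωB97M-V/def2-TZVP in 31, the other one in none, and the call is too close in 1; this pair was itself counted for the class.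

In the case of one more pair from this class, the difference at B3LYP-D3(BJ)/def2-SVP is kept as the estimate at ωB97M-V/def2-TZVP, with 2.1 kcal/mol either way covering eight cases out of ten; the ranking is kept in 31 of 32 ranked pairs; one reaction energy alone shifts by 4.3 kcal/mol in the median, at least double the 0.4 kcal/mol of a difference; what is measured is the change of level, not the error of either level.

Held against that rule, this pair's difference changes by 0.5 kcal/mol, within the rule's 2.1 kcal/mol; the ranking is the same both times: the ethyl member lies lower at B3LYP-D3(BJ)/def2-SVP and at ωB97M-V/def2-TZVP.

How often such an estimate holds was counted on some computed cases of the class; for further cases it may hold less often.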